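The aldehyde `[O:7]=[CH:3]Cc1ccc(Br)cc1` carries on its carbonyl carbon C3 one hydrogen and a benzyl group, whose ring bears bromine para to the methylene; O7 is the oxygen of that carbonyl. The diene `[CH2:6]=[CH:5][CH:8]=[CH2:9]` has no substituent at all: C6 and C9 are its methylene ends, and C5 and C8 are its two inner carbons, each with one hydrogen. The reaction as drawn joins the two molecules: `[CH2:6]=[CH:5][CH:8]=[CH2:9].Brc1ccc(C[CH:3]=[O:7])cc1>>Brc1ccc(C[C@@H:3]2[CH2:6][CH:5]=[CH:8][CH2:9][O:7]2)cc1`. C6-C3 forms and C9-O7 forms, so the four carbons of the diene, the carbonyl carbon and the oxygen close a six-membered ring. C6-C5 drops to a single bond, C8-C9 drops to a single bond, C3-O7 drops to a single bond, and C5-C8 rises to a double bond. In the product C3 carries the benzyl group, its hydrogen, C6 and O7, and O7 is joined to C9.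

Both routes make these same bonds, and they go by two names: the endo path leads to `Brc1ccc(C[C@@H:3]2[CH2:6][CH:5]=[CH:8][CH2:9][O:7]2)cc1` and the exo path to `Brc1ccc(C[C@H:3]2[CH2:6][CH:5]=[CH:8][CH2:9][O:7]2)cc1`. The two drawings are mirror images, and the hand drawn at C3 is arbitrary: each path gives both enantiomers equally.

The forecaster reasoned that the substituent on C3 would offer no conjugating group to the endo arrangement. The forecaster argued that the remaining factor was the size of a methylene bearing an aryl ring. In the endo arrangement that group should come close to C5 and C8, and that contact should raise the endo barrier. The forecaster thought that weak attraction between the aryl ring and the diene would offset part of this penalty. The forecaster expected that the exo path would have the lower barrier.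

Turning to energies, unless something else is named, an energy here is an electronic energy at ωB97M-V/def2-TZVP on geometries from B3LYP-D3(BJ)/def2-SVP in the gas phase and a barrier is counted from the separated molecules. The blind forecast that the exo path would have the lower barrier does not hold: the barrier in electronic energy above the separated molecules at ωB97M-V/def2-TZVP//B3LYP-D3(BJ)/def2-SVP in the gas phase on the exo path, 24.4 kcal/mol, and that on the endo path, 23.8 kcal/mol, are about the same.

Each path passes through a transition state whose reacting atoms form a ring of six atoms. The structure on the endo path has C6-C3 at 2.02 Å and C9-O7 at 2.07 Å at the endo transition state. Its counterpart on the exo path has C6-C3 at 2.05 Å and C9-O7 at 2.05 Å at the exo transition state. For the progress of the changing bonds, bond orders are Wiberg bond orders in the IAO basis, at B3LYP-D3(BJ)/def2-SVP. The transition state is central in both paths. Set side by side, the two paths are about the same in the C9-O7 distance, the share of its change in bond order that C6-C3 has made and the share of its change in bond order that C9-O7 has made, all at the transition state.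

The two barriers can now be set against each other: the barrier in electronic energy above the separated molecules at ωB97M-V/def2-TZVP//B3LYP-D3(BJ)/def2-SVP in the gas phase of the endo path and that of the exo path lie 0.6 kcal/mol apart, which counts as about the same. The endo path and the exo path lie too close to name a winner. The two products contain the same ring with its C5-C8 double bond. For these products, the reaction energy in electronic energy between the separate, relaxed molecules of the two sides at ωB97M-V/def2-TZVP//B3LYP-D3(BJ)/def2-SVP in the gas phase on the exo path, -28.8 kcal/mol, and that on the endo path, -28.8 kcal/mol, are about the same. A second pair of barriers comes from the level that supplied the geometries: the barrier in electronic energy above the separated molecules at B3LYP-D3(BJ)/def2-SVP in the gas phase on the exo path, 18.5 kcal/mol, is higher than that on the endo path, 17.4 kcal/mol.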